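A: Start with the groups as drawn: `CC(=O)O[C:6]1=[CH:4][CH2:2][O:3][C:7](=O)[CH2:9]1>>CC(=O)O[C:6]([CH:4]=[CH2:2])=[CH2:9].O=[C:7]=[O:3]`. The acetoxy group is joined through its oxygen to C6, and C6 carries the ring's one carbon-carbon double bond, to C4.

B: And what stands next to those two carbons?

A: C4 bears one hydrogen and is bonded to the methylene carbon C2, which carries the ring oxygen O3. On the other side of C6 stands a second methylene carbon, C9, bonded to the carbonyl carbon C7. O3 is bonded to C7 as well, so the ring is a six-membered lactone running C6, C4, C2, O3, C7, C9.

B: What has to happen to that ring to reach the right-hand side?

A: The right-hand side holds two molecules, `[CH2:2]=[CH:4][C:6](=[CH2:9])OC(C)=O` and `O=[C:7]=[O:3]`, so the ring must open in two places. C9-C7 breaks and C2-O3 breaks. C7 then leaves with its carbonyl oxygen and with O3, and O3-C7 rises to a double bond.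

B: And the four carbons that stay behind?

A: C9, C6, C4 and C2 remain a chain. C9-C6 rises to a double bond, C4-C2 rises to a double bond, and C6-C4 drops to a single bond. The chain is now a diene with methylene ends at C9 and C2, and the acetoxy group still stands on the inner carbon C6.

B: Does any bond of the acetoxy group appear among the changes?

A: None does; that group simply travels with C6. Two bonds break, no new connection between atoms forms, and four others change their order. Every one of the six ring bonds is on that list.

B: How high is the pass for a change of that kind?

A: No structure was relaxed in a solvent: each number there rests on single points at the gas-phase geometries and is set against the gas phase; energies are electronic, at B3LYP-D3(BJ)/def2-SVP, the barrier counted from the minimum at the reactant end of the path; 0.5 kcal/mol or less counts as about the same.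

B: For the opening of `CC(=O)OC1=CCOC(=O)C1` the calculation finds a barrier of 38.0 kcal/mol in the gas phase.

A: The conductor-like model lowers the barrier by 3.1 kcal/mol in acetonitrile and lowers it by 1.6 kcal/mol in toluene.

B: SMD lowers the barrier by 2.4 kcal/mol in acetonitrile and lowers it by 1.0 kcal/mol in toluene.

A: The two continuum models part most for acetonitrile: SMD gives a barrier 0.7 kcal/mol higher than the conductor-like model.

B: The charges are IAO charges.

A: The labelled atoms are the ring atoms of the lactone as drawn, C6, C4, C2, O3, C7 and C9: C9-C7 and C2-O3 break, C9-C6 rises to a double bond, C4-C2 rises to a double bond, O3-C7 rises to a double bond, and C6-C4 drops to a single bond.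

B: Signs aside, the labelled atoms bear 0.29 e more charge at the transition state than at the reactant end of the path.

A: Take 100 steps computed alike whose labelled atoms bear over 0.10 e more charge, signs aside, at the transition state: acetonitrile in the conductor-like model lowers the barrier in 73 of them, leaves it about the same in 20 and raises it in 7; this step is among the 73 with the lower barrier; in SMD acetonitrile lowers this step's barrier.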